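The left side of `CN(C)C(=O)[CH2:8][C:4](=O)[CH:6]=[N+:2]=[N-:1]>>CN(C)C(=O)[CH2:8][CH:6]=[C:4]=O.[N:2]#[N:1]` is a short chain with a different group at each end. At one end stands the dimethylamide group, whose carbonyl carbon is bonded to the methylene carbon C8. C8 is bonded in turn to the ketone carbon C4, which carries a doubly bonded oxygen. C4 is bonded to C6, a carbon with one hydrogen, and C6 is doubly bonded to N2, which bears a formal positive charge and is doubly bonded to N1, which bears a formal negative charge. C6 is thus the diazo carbon of a diazo ketone, and C4 stands between the methylene group and the diazo group. The right side holds two molecules: `CN(C)C(=O)[CH2:8][CH:6]=[C:4]=O`, a ketene, and `[N:2]#[N:1]`, molecular nitrogen. Comparing the two sides gives the changes in bonding. The three carbons C8, C4 and C6 stay in the organic product, but their connections differ. On the left C8 is bonded to C4; on the right C8 is bonded to C6, so C8-C6 forms and C8-C4 breaks. The methylene group, with the dimethylamide group on it, has therefore moved from C4 to the neighbouring carbon C6. C6-N2 breaks as well, and N2 and N1 depart as a molecule of their own. C4 keeps its oxygen and ends as the carbonyl carbon of the ketene, and C4-C6 rises to a double bond. Both products are drawn with no formal charges. How high is the barrier to this rearrangement?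

No structure was relaxed in a solvent: each number there rests on single points at the gas-phase geometries and is set against the gas phase; energies are electronic, at B3LYP-D3(BJ)/def2-SVP, the barrier counted from the minimum at the reactant end of the path; 0.5 kcal/mol or less counts as about the same. For this rearrangement the calculation finds a barrier of 44.8 kcal/mol in the gas phase. With the conductor-like model, acetonitrile lowers the barrier by 0.5 kcal/mol; toluene lowers it by 0.3 kcal/mol: both count as about the same as in the gas phase. With SMD, acetonitrile raises the barrier by 0.1 kcal/mol; toluene raises it by 0.8 kcal/mol: the first counts as about the same as in the gas phase. Between the conductor-like model and SMD the barrier differs most for toluene: by 1.1 kcal/mol, SMD's being the higher. The charges are IAO charges. The labelled atoms are the methylene carbon C8, the ketone carbon C4, the diazo carbon C6 and the two nitrogens N2 and N1; at them C8-C6 forms, C8-C4 and C6-N2 break, C4-C6 rises to a double bond and N2-N1 rises to a triple bond. The labelled atoms bear 0.34 e less charge, whatever its sign, at the transition state than at the reactant end of the path. Take 100 steps computed alike whose labelled atoms bear over 0.10 e less charge, signs aside, at the transition state: acetonitrile in the conductor-like model lowers the barrier in 31 of them, leaves it about the same in 36 and raises it in 33; this step is among the 36 with about the same barrier; in SMD acetonitrile leaves this step's barrier about the same. This step's gas-phase barrier is better taken from ωB97M-V/def2-TZVP, which on the same geometries gives 34.4 kcal/mol.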